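Let us start with what you can read off the two drawn molecules. The first partner is `CC(=O)[C:4]#[N+:2][O-:3]`. Its reacting atoms stand in a row: carbon C4, then the positively charged nitrogen N2, then the negatively charged oxygen O3. C4 carries an acetyl group, and O3 has no neighbour apart from N2. The second partner is `CC(=O)N(C)[CH:9]=[CH2:7]`. Here the reacting atoms are the two carbons of the double bond. C9 bears one hydrogen and the nitrogen of an amide that also holds a methyl and an acetyl group. C7 is the methylene end.

Now look at the product, `CC(=O)N(C)[C@@H:9]1[C:4](C(C)=O)=[N:2][O:3][CH2:7]1`. What has been joined to what? C4 is bonded to C9, and O3 is bonded to C7. Two bonds form, C4-C9 and O3-C7, and they close a ring of five atoms made of C4, N2, O3, C7 and C9. The triple bond C4-N2 drops to a double bond. The double bond C9-C7 drops to a single bond. The acetyl group on C4 and the amide nitrogen on C9 end up on neighbouring ring atoms, and C9 becomes a stereocentre. At the saddle point the reacting atoms form a ring of five atoms as well.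

That leaves you with questions that the drawings cannot answer. How many stages does the path have? Where on it does the transition state lie? How long are the two forming bonds at given points along the way, and how high is the energy there? How high is the barrier?

You need two conventions to follow the path. For every energy, the level is B3LYP-D3(BJ)/def2-SVP in the gas phase and the energies are given in electronic energy, unless something else is named; a barrier is counted from the complex of the two partners. For the bonding, the bond orders are of Wiberg's kind, in the IAO basis and the charges are IAO charges.

Take the number of stages to begin with: the path has a single stage. We walk from the reactant end, and you keep your eyes on the two gaps, the one between C4 and C9 and the one between O3 and C7. Close to the start of the stretch, at 4% of the stretch of the path in which the bonds change the electronic energy at B3LYP-D3(BJ)/def2-SVP in the gas phase is 16.4 kcal/mol above the complex of the two partners, with C4-C9 at 2.51 Å (bond order 0.07), O3-C7 at 2.63 Å (0.05).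

Where is the top of the hill? In the calculation, the transition state comes at 33% of the stretch of the path in which the bonds change, and judged by how far the bond changes have come, the transition state is early.

Move on past the saddle point and look at the same two gaps once more, this time with the bond orders in mind. What do C4-C9 and O3-C7 look like there? Here at 48% of the stretch of the path in which the bonds change the electronic energy at B3LYP-D3(BJ)/def2-SVP in the gas phase is 18.9 kcal/mol above the complex of the two partners, with C4-C9 at 2.01 Å (bond order 0.51), O3-C7 at 2.23 Å (0.38).

You can also ask of each new bond where it reaches the midpoint of its own change. For the carbon-carbon bond, C4-C9 is half changed at 46% of the stretch of the path in which the bonds change. For the bond from oxygen to the methylene carbon, O3-C7 is half changed at 55% of that stretch.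

The last question is the height of the climb. The path we have just walked has a 21.4 kcal/mol barrier in electronic energy above the complex of the two partners at B3LYP-D3(BJ)/def2-SVP in the gas phase. On the same geometries the second method yields a 23.7 kcal/mol barrier in electronic energy above the complex of the two partners at ωB97M-V/def2-TZVP//B3LYP-D3(BJ)/def2-SVP in the gas phase.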